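`C[C:10]1=[C:4](c2ccc(C(F)(F)F)cc2)[O:9][C:3](=[O:1])[C:8]1=[O:6]`

Note to self: read the groups before anything else. C3 carries the carbonyl oxygen O1 and sits between the ring oxygen O9 and C8. C8 carries its own carbonyl oxygen O6 and is joined to C10. C10 bears a methyl group and is double-bonded to C4. C4 bears the aryl ring with the trifluoromethyl group in para position, and it is bonded to O9. The ring as drawn has five atoms.

The step as drawn: `C[C:10]1=[C:4](c2ccc(C(F)(F)F)cc2)[O:9][C:3](=[O:1])[C:8]1=[O:6]>>C[C:10]([C:4](c1ccc(C(F)(F)F)cc1)=[O:9])=[C:8]=[O:6].[C-:3]#[O+:1]`.

As drawn, from left to right, this step is a loss of carbon monoxide from a furan-2,3-dione to an alpha-oxoketene.

Reading the drawing: two bonds break, O9-C3 and C3-C8, so C3 leaves with O1 as carbon monoxide. O9-C4 rises to a double bond, C8-C10 rises to a double bond, C3-O1 rises to a triple bond, and C10-C4 drops to a single bond. O9 ends as the ketone oxygen on C4, and C8 ends as the ketene carbon.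

From the structures one would expect both breaking bonds to lengthen, though at different paces. The forecaster reasoned that O9-C3 would give way first, because loosening it would let the O9 lone pairs feed into C10-C4 and build up the conjugated acyl-ketene framework. It expected C3-C8 to linger until the ketene pi system at C8 was largely formed. It expected a single transition state on a path of one stage, with no hidden intermediate. The forecaster reasoned that an uphill step dominated by bond breaking should have its transition state in a central position. The forecaster expected a barrier that would need heating to cross, and it guessed a value for the height.

For the numbers, the level is B3LYP-D3(BJ)/def2-SVP in the gas phase and the energies are given in electronic energy, unless something else is named; a barrier is counted from the minimum at the reactant end of the path. Bond orders are Wiberg bond orders in the IAO basis.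

Following O9-C3 and C3-C8 along the path, at 25% of the stretch of the path in which the bonds change the electronic energy at B3LYP-D3(BJ)/def2-SVP in the gas phase is 26.3 kcal/mol above the minimum at the reactant end of the path, with O9-C3 at 1.82 Å (bond order 0.50), C3-C8 at 1.78 Å (0.69).

Where does the transition state lie? The transition state comes at 53% of the stretch of the path in which the bonds change. The blind forecast that the transition state would be central does not hold: the two breaking bonds have made 72% of their change in bond order at the transition state, on average: by that measure (under 40% early, over 60% late) it is late; where it lies on the way, in per cent of the stretch, is another measure.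

How high does it stand? The climb comes out as a 32.6 kcal/mol barrier in electronic energy above the minimum at the reactant end of the path at ωB97M-V/def2-TZVP//B3LYP-D3(BJ)/def2-SVP in the gas phase. The path's own profile has a 35.0 kcal/mol barrier in electronic energy above the minimum at the reactant end of the path at B3LYP-D3(BJ)/def2-SVP in the gas phase. The blind forecast of 30.0 kcal/mol for the barrier in electronic energy above the minimum at the reactant end of the path at B3LYP-D3(BJ)/def2-SVP in the gas phase lies 5.0 kcal/mol under the calculated value.

And do O9-C3 and C3-C8 change together or one after the other? The blind forecast that O9-C3 would change before C3-C8 along the path holds: along the path C3-C8 lags behind O9-C3. In numbers, O9-C3 reaches half of its change at 26% of the stretch of the path in which the bonds change, and C3-C8 reaches half of its change at 43% of that stretch.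

On the profile's shape, the blind forecast that the path would run in one stage holds: the path runs in one stage.

Back to O9-C3 and C3-C8 once more: at 100% of the stretch of the path in which the bonds change the electronic energy at B3LYP-D3(BJ)/def2-SVP in the gas phase is 30.6 kcal/mol above the minimum at the reactant end of the path, with O9-C3 at 2.49 Å (bond order 0.07), C3-C8 at 2.72 Å (0.04).

The point at 100% of that stretch is not the path's end: its energy stands 5.8 kcal/mol above the minimum at the product end of the path. The calculation gives a 24.8 kcal/mol reaction energy in electronic energy between the minima at the two ends of the path at B3LYP-D3(BJ)/def2-SVP in the gas phase. On the same geometries the more reliable ωB97M-V/def2-TZVP gives this step a reaction energy of +16.5 kcal/mol.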